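`C/[C:9]([CH3:7])=[C:5](\C)[N-:3][N+:8]#[C:4]c1cccc(C#N)c1`

The two bonds to settle are H7-C7 and H7-C4 in this reaction: `C/[C:9]([CH3:7])=[C:5](\C)[N-:3][N+:8]#[C:4]c1cccc(C#N)c1>>C[C:9](=[CH2:7])/[C:5](C)=[N:3]\[N:8]=[CH:4]\c1cccc(C#N)c1`. H7-C7 breaks and H7-C4 forms, so H7 leaves C7, a methyl carbon on C9, and lands on C4, the carbon that carries the aryl ring with its cyano group. As drawn, from left to right, this step is a [1,6] shift of hydrogen from a methyl group, cis to the dipole on the far carbon of the vinyl group, to the nitrile carbon of an N-vinyl nitrile imine, giving an azine. This shift is one of two rival steps of this nitrile imine, and this calculation does not show it to beat the other, ring closure to a 4H-pyrazole.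

Now the rest of the drawing. The chain runs C7, C9, C5, N3, N8, C4, and its two end carbons are the ones that pass H7 along. As drawn, C7-C9 rises to a double bond, C9-C5 drops to a single bond, C5-N3 rises to a double bond and N8-C4 drops from a triple to a double bond. C5 and C9 each keep a methyl group, and the formal charges on N3 and N8 are gone in the product.

That leaves me with some plain questions for the saddle point. Where does H7 stand between its two carbons? How far have the bonds moved there? What charge does the hydrogen carry on its way across? And what does the whole thing cost?

For scale, the end structures have an H7-C7 distance of 1.11 Å at the reactant end of the path and an H7-C4 distance of 1.10 Å at the product end of the path. The optimised saddle point, with a single imaginary frequency of 1240i cm-1, has 1.41 Å for H7-C4 and 1.32 Å for H7-C7 at the transition state.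

By bond order is meant the Wiberg bond order in the IAO basis, by charge the IAO charge, at B3LYP-D3(BJ)/def2-SVP. On the hydrogen's two bonds, H7-C7 has covered 45% of the way to its product bond order at the transition state, and H7-C4 has covered 43% of the way to its product bond order. At the transition state, H7-C7 and H7-C4 are about equally far along. The transition state is central, and along the path the bonds change in one stage.

What about the chain between the two carbons? That structure shows a bond order of 1.26 for C7-C9 at the transition state, a bond order of 1.46 for C9-C5 and a bond order of 1.29 for C5-N3. On the nitrogen side it shows a bond order of 1.39 for N3-N8 and a bond order of 1.90 for N8-C4.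

As for the travelling hydrogen, the calculation has 0.13 e on H7 at the reactant end of the path and 0.12 e on H7 at the transition state.

Now the cost. Unless something else is named, an energy here is an electronic energy at ωB97M-V/def2-TZVP on geometries from B3LYP-D3(BJ)/def2-SVP in the gas phase and a barrier is counted from the minimum at the reactant end of the path. For this shift the climb comes out as a barrier of 21.2 kcal/mol at ωB97M-V/def2-TZVP//B3LYP-D3(BJ)/def2-SVP in the gas phase, in electronic energy, above the minimum at the reactant end of the path.

What does a solvent do to the climb? At B3LYP-D3(BJ)/def2-SVP, in electronic energy, the SMD (solvation model based on density) continuum model of acetonitrile in place of the gas phase moves the barrier, counted from the minimum at the reactant end of the path, by 0.3 kcal/mol: the two values count as about the same.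

Where does the step end? The azine lies at the far end, with a -32.4 kcal/mol reaction energy at ωB97M-V/def2-TZVP//B3LYP-D3(BJ)/def2-SVP in the gas phase, in electronic energy, between the minima at the two ends of the path.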